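The structures come first. In the first molecule, `[O-:9][N+:6]#[C:8]c1ccc(F)cc1`, C8 carries a phenyl ring with a fluorine para to the point of attachment, and C8 is joined to N6, which is joined in turn to O9; N6 bears a formal positive charge and O9 a formal negative one. In the second molecule, `C/[CH:1]=[CH:7]/C(F)(F)F`, C1 and C7 are the two ends of a carbon-carbon double bond: C1 carries a methyl group, C7 carries a trifluoromethyl group, and each of the two carries one hydrogen. The labelled reaction is `Fc1ccc([C:8]#[N+:6][O-:9])cc1.C/[CH:1]=[CH:7]/C(F)(F)F>>C[C@H:1]1[O:9][N:6]=[C:8](c2ccc(F)cc2)[C@@H:7]1C(F)(F)F`.

The step drawn here, read from left to right, is a 1,3-dipolar cycloaddition of a nitrile oxide to an alkene.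

Two bonds form. C8-C7 forms, joining the carbon that bears the aryl ring to the carbon that bears the trifluoromethyl group, and O9-C1 forms, joining the oxygen to the carbon that bears the methyl group. C7-C1 drops to a single bond. C8-N6 is drawn triple on the left and double on the right, and O9-N6 is drawn single on both sides. The product, `C[C@H]1ON=C(c2ccc(F)cc2)[C@@H]1C(F)(F)F`, contains a five-membered ring with oxygen and nitrogen side by side, and the methyl and trifluoromethyl groups stand on neighbouring ring carbons.

For the energies, energies are given in electronic energy at B3LYP-D3(BJ)/def2-SVP in the gas phase, unless something else is named, and a barrier is counted from the complex of the two partners. For the bonds, bond orders are Wiberg bond orders in the IAO basis.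

Where on the path does the transition state lie? The transition state comes at 37% of the stretch of the path in which the bonds change. What lengths and bond orders do C8-C7 and O9-C1 have at that point? At 37% of the stretch of the path in which the bonds change the electronic energy at B3LYP-D3(BJ)/def2-SVP in the gas phase is 16.4 kcal/mol above the complex of the two partners, with C8-C7 at 2.27 Å (bond order 0.28), O9-C1 at 2.23 Å (0.24).

How high is the barrier? The calculation arrives at a barrier in electronic energy above the complex of the two partners at B3LYP-D3(BJ)/def2-SVP in the gas phase that comes to 16.4 kcal/mol. Beside it stands a barrier in electronic energy above the complex of the two partners at ωB97M-V/def2-TZVP//B3LYP-D3(BJ)/def2-SVP in the gas phase that comes to 18.6 kcal/mol.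

How far have the bond changes come at the transition state? Judged by how far the bond changes have come at the transition state, 28% on average (under 40% early, over 60% late), the transition state is early; the per cent of the stretch says where it lies on the way, which is another measure. Along the path the bonds change in one stage.

What lengths and bond orders do C8-C7 and O9-C1 reach toward the close of the stretch? At 96% of the stretch of the path in which the bonds change the electronic energy at B3LYP-D3(BJ)/def2-SVP in the gas phase is 22.2 kcal/mol below the complex of the two partners, with C8-C7 at 1.65 Å (bond order 0.92), O9-C1 at 1.60 Å (0.83). At 96% of that stretch the path is not yet at its end: the energy there lies 14.0 kcal/mol above the minimum at the product end of the path. For the step as a whole, the calculation finds a reaction energy in electronic energy between the minima at the two ends of the path at B3LYP-D3(BJ)/def2-SVP in the gas phase that comes to -36.2 kcal/mol. On the same geometries the more reliable ωB97M-V/def2-TZVP gives this step a reaction energy of -44.3 kcal/mol.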